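The case is the rearrangement `CS[C:3]([S:9][CH2:5][CH:8]=[CH2:4])=[CH2:6]>>CS[C:3](=[S:9])[CH2:6][CH2:4][CH:8]=[CH2:5]`, and the drawn structures already fix what has to happen. In the reactant `[CH2:4]=[CH:8][CH2:5][S:9][C:3](=[CH2:6])SC`, C3 carries three things: a methylthio group, the terminal methylene C6 through a double bond, and the sulfur S9. S9 in turn holds an allyl group, bonded through the methylene C5, with C8 in the middle and the terminal methylene C4 at the open end. In the product `[CH2:5]=[CH:8][CH2:4][CH2:6][C:3](=[S:9])SC`, C3 is the carbon of a thiocarbonyl group to S9 and still bears the methylthio group. The allyl unit is now attached through C4 to C6.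

Reading one drawing against the other gives the changes. C6-C4 forms. S9-C5 breaks. C3-S9 rises to a double bond, and so does C5-C8. C6-C3 drops to a single bond, as does C8-C4. At the saddle point the reacting atoms form a ring of six atoms, in a chair shape. The methylthio group stands outside that ring, on C3.

The geometries of the saddle point and of the minima on both sides were optimised at B3LYP-D3(BJ)/def2-SVP; every other level enters as a single point on those geometries. What remains open is a matter of size. How high is the barrier at the level of the geometries, and what does the reaction energy come to there? What do the remaining levels give for the same step?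

As a convention for what follows, energies are given in electronic energy at B3LYP-D3(BJ)/def2-SVP in the gas phase, unless something else is named, and a barrier is counted from the reactant at its lowest located minimum. For the climb to the chair saddle point the calculation finds a barrier of 16.2 kcal/mol in electronic energy above the reactant at its lowest located minimum at B3LYP-D3(BJ)/def2-SVP in the gas phase. The step as a whole has a reaction energy of -15.0 kcal/mol in electronic energy between the separate, relaxed molecules of the two sides at B3LYP-D3(BJ)/def2-SVP in the gas phase.

The levels are taken by name, beginning with those that share the name of the geometry's own. As to the barrier, going from B3LYP-D3(BJ)/def2-SVP to B3LYP/6-31G(d)//B3LYP-D3(BJ)/def2-SVP, in electronic energy in the gas phase, moves the barrier, counted from the reactant at its lowest located minimum, by 0.9 kcal/mol, which counts as about the same. The companion value for the whole step is a reaction energy of -16.0 kcal/mol in electronic energy between the separate, relaxed molecules of the two sides at B3LYP/6-31G(d)//B3LYP-D3(BJ)/def2-SVP in the gas phase. Next, going from B3LYP-D3(BJ)/def2-SVP to B3LYP-D3(BJ)/def2-TZVP//B3LYP-D3(BJ)/def2-SVP, in electronic energy in the gas phase, raises the barrier, counted from the reactant at its lowest located minimum, by 1.3 kcal/mol. Here the two sides are separated by a reaction energy of -12.4 kcal/mol in electronic energy between the separate, relaxed molecules of the two sides at B3LYP-D3(BJ)/def2-TZVP//B3LYP-D3(BJ)/def2-SVP in the gas phase. Turning to another name, going from B3LYP-D3(BJ)/def2-SVP to PBE0-D3(BJ)/def2-SVP//B3LYP-D3(BJ)/def2-SVP, in electronic energy in the gas phase, moves the barrier, counted from the reactant at its lowest located minimum, by 0.8 kcal/mol, which counts as about the same. Then, going from B3LYP-D3(BJ)/def2-SVP to M06-2X/def2-TZVP//B3LYP-D3(BJ)/def2-SVP, in electronic energy in the gas phase, raises the barrier, counted from the reactant at its lowest located minimum, by 4.3 kcal/mol. Set side by side, on the geometries optimised at B3LYP-D3(BJ)/def2-SVP, the saddle point's and those of the minima on both sides, the barrier in electronic energy above the reactant at its lowest located minimum in the gas phase comes to 16.2 kcal/mol at B3LYP-D3(BJ)/def2-SVP, 17.1 kcal/mol at B3LYP/6-31G(d), 17.5 kcal/mol at B3LYP-D3(BJ)/def2-TZVP, 20.5 kcal/mol at M06-2X/def2-TZVP and 17.1 kcal/mol at PBE0-D3(BJ)/def2-SVP.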